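The forecaster could see the two structures, the bonds that change and the question asked, and it could see no number of the calculation. Partner A is `[H]/[N:2]=[NH+:3]\[CH-:7]C`, which bears N2, N3 and C7, and partner B is `[NH2:1][C:4](=O)O`, which bears N1 and C4. In partner A, C7 carries a methyl group and a formal negative charge and is joined to N3, which carries a formal positive charge and a double bond to N2; N2 and N3 each hold a hydrogen. In partner B, C4 is a carbonyl carbon that bears a hydroxyl group and the amino nitrogen N1. The drawn product has C7 bound to C4, which keeps its carbonyl oxygen and its hydroxyl group, and a chain of N3, N2 and N1 hangs from C7. Two bonds form, C7-C4 and N2-N1, and one breaks, C4-N1; N3-N2 drops to a single bond.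

From these structures the forecaster reasoned that C7 would be a reactive carbon nucleophile and C4 a reasonable electrophile. The forecaster expected that attack to be easy and to come early along the path. It reasoned that the hard part would be the loss of C4-N1 and the making of N2-N1 from a poorly nucleophilic amino group. Because the amino group would leave without a good acceptor and three bonds would have to reorganise at once, the forecaster expected a barrier above that of a simple addition and below that of a forbidden rearrangement. At the transition state C7-C4 should be advanced but incomplete, since the attack was thought to lead. C4-N1 should be clearly stretched and partway to fragmentation. The forecaster concluded that the lead of the attack and the lag of the other changes would put the transition state near the middle of the path.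

For the computed reaction, the path runs in one stage, and its saddle point has a single imaginary frequency of 385i cm-1. The reacting atoms C7, C4, N1, N2 and N3 form a ring of five atoms at the transition state. How high does the path climb? As a convention for all that comes, the level is M06-2X/def2-TZVP//B3LYP-D3(BJ)/def2-SVP in the gas phase and the energies are given in electronic energy, unless something else is named; a barrier is counted from the separated molecules. Keeping the structures of the saddle point and of the minima on both sides as B3LYP-D3(BJ)/def2-SVP gave them, the barrier in electronic energy above the separated molecules in the gas phase is 36.3 kcal/mol at B3LYP-D3(BJ)/def2-SVP, 37.2 kcal/mol at ωB97M-V/def2-TZVP and 39.7 kcal/mol at M06-2X/def2-TZVP. The blind forecast of 45.0 kcal/mol for the barrier in electronic energy above the separated molecules at M06-2X/def2-TZVP//B3LYP-D3(BJ)/def2-SVP in the gas phase came out 5.3 kcal/mol too high.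

That height can be split into what each molecule pays to take on its shape at the saddle point and what the two regain from their contact. Of the two costs, the electronic distortion energy of partner B at B3LYP-D3(BJ)/def2-SVP in the gas phase, 56.2 kcal/mol, is larger than that of partner A, 38.7 kcal/mol. Set against them stands an electronic interaction energy of -58.6 kcal/mol between the two distorted partners at the transition state at B3LYP-D3(BJ)/def2-SVP in the gas phase. A second view of the same encounter comes from the frontier orbitals of the separated partners. Partner A has the HOMO of partner A at -5.0 eV at B3LYP-D3(BJ)/def2-SVP and the LUMO of partner A at -0.1 eV at B3LYP-D3(BJ)/def2-SVP. Partner B has the HOMO of partner B at -7.5 eV at B3LYP-D3(BJ)/def2-SVP and the LUMO of partner B at 1.2 eV at B3LYP-D3(BJ)/def2-SVP. The gap from the HOMO of partner B to the LUMO of partner A at B3LYP-D3(BJ)/def2-SVP, 7.4 eV, is larger than the gap from the HOMO of partner A to the LUMO of partner B at B3LYP-D3(BJ)/def2-SVP, 6.2 eV.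

The geometry comes next, bond by bond. For the new carbon-carbon bond, the path closes with C7-C4 at 1.53 Å at the product end of the path, and the saddle point has C7-C4 at 1.63 Å at the transition state. The forecast of 2.05 Å for C7-C4 came out 0.42 Å too long. For the bond that breaks, the path opens with C4-N1 at 1.34 Å at the reactant end of the path, and the saddle point has C4-N1 at 1.54 Å at the transition state. The forecast of 1.95 Å for C4-N1 came out 0.41 Å too long. For the new nitrogen-nitrogen bond, the saddle point has N2-N1 at 2.01 Å, and the path closes with N2-N1 at 1.42 Å at the product end of the path.

To follow how far each bond has come, note that bond orders are Wiberg bond orders in the IAO basis and charges are IAO charges, at B3LYP-D3(BJ)/def2-SVP. The saddle point has C7-C4 with a bond order of 0.79 at the transition state, N2-N1 with a bond order of 0.46 and C4-N1 with a bond order of 0.82. The framework of partner A has C7-N3 with a bond order of 0.99 and N3-N2 with a bond order of 1.43. On the side of the charges, the path opens with -0.52 e on N2 at the reactant end of the path, and the saddle point has -0.21 e on N2 at the transition state. As to the sequence of the bonds, along the path C7-C4 changes before N2-N1. Likewise, along the path C7-C4 changes before C4-N1. In terms of progress, C7-C4 has made 85% of its change in bond order at the transition state. For the new nitrogen-nitrogen bond, N2-N1 has made 42% of its change in bond order. For the bond that breaks, C4-N1 has made 36% of its change in bond order. In the motion across the saddle, of the stretching of the three forming and breaking bonds in the imaginary mode, N2-N1 makes up 79%. The structure has a synchronicity of 0.72 at the transition state. The three forming and breaking bonds have made 54% of their change in bond order on average at the transition state. The blind forecast that the transition state would be central holds: the transition state is central.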